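`CC(C)[C:5]1=[CH:2][N:8](C)[C:3](=[O:1])[C:7]1=O`

The question is how high the barrier of this step stands and how that figure depends on the kind of energy and the level of theory quoted. The reactant is a five-membered ring. C3 carries O1 as a carbonyl oxygen and is bonded to N8 and C7. C7 is a second carbonyl carbon and is bonded to C5. N8 bears a methyl group, C5 bears an isopropyl group, and C2 between them bears a hydrogen. The reaction as drawn is `CC(C)[C:5]1=[CH:2][N:8](C)[C:3](=[O:1])[C:7]1=O>>CC(C)[C:5](/[CH:2]=[N:8]/C)=[C:7]=O.[C-:3]#[O+:1]`. As drawn, from left to right, this step is a loss of carbon monoxide from a pyrrole-2,3-dione to an imidoylketene. The two bonds that break, N8-C3 and C3-C7, both end at C3, so C3 leaves with O1 as carbon monoxide and the remaining four ring atoms become an open chain. In that chain N8-C2 rises to a double bond, C5-C2 drops to a single bond and C7-C5 rises to a double bond.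

The forecaster reasoned that the barrier would come from the stretching of two bonds to the same carbon in one concerted motion. It reasoned that the rotation of the leaving fragment would add to that demand. The forecaster argued that the weak bond between the two carbonyl carbons and the strong new triple bond would favour the products. It reasoned that the lost amide bond and the high energy of a ketene would count against them. It expected the electronic energy of the products to end above that of the reactant.

The level is ωB97M-V/def2-TZVP//B3LYP-D3(BJ)/def2-SVP in the gas phase, the energies are given in electronic energy and a barrier is counted from the reactant at its lowest located minimum, unless something else is named. The calculation finds a 45.0 kcal/mol barrier at ωB97M-V/def2-TZVP//B3LYP-D3(BJ)/def2-SVP in the gas phase, in electronic energy, above the reactant at its lowest located minimum. The blind forecast of 38.0 kcal/mol for the barrier in electronic energy above the reactant at its lowest located minimum at ωB97M-V/def2-TZVP//B3LYP-D3(BJ)/def2-SVP in the gas phase proved 7.0 kcal/mol too low.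

Beside the bare electronic energy stand other kinds of energy for the same saddle point. Zero-point energy comes next, with a 41.3 kcal/mol barrier at ωB97M-V/def2-TZVP//B3LYP-D3(BJ)/def2-SVP in the gas phase, in electronic energy with zero-point energy, above the reactant at its lowest located minimum. The enthalpy of activation is the enthalpy of the saddle point minus that of the reactant, with zero-point and thermal energy included in both. For enthalpy the step has a 42.2 kcal/mol barrier at ωB97M-V/def2-TZVP//B3LYP-D3(BJ)/def2-SVP in the gas phase, in enthalpy, above the reactant at its lowest located minimum. In free energy it has a 39.4 kcal/mol barrier at ωB97M-V/def2-TZVP//B3LYP-D3(BJ)/def2-SVP in the gas phase, in free energy (harmonic, 1 atm), above the reactant at its lowest located minimum. On the other standard state the step has a 39.4 kcal/mol barrier at ωB97M-V/def2-TZVP//B3LYP-D3(BJ)/def2-SVP in the gas phase, in free energy (harmonic, 1 M), above the reactant at its lowest located minimum. Low modes after Grimme bring a 40.1 kcal/mol barrier at ωB97M-V/def2-TZVP//B3LYP-D3(BJ)/def2-SVP in the gas phase, in free energy (low modes after Grimme, 1 atm), above the reactant at its lowest located minimum. The same treatment on the other standard state brings a 40.1 kcal/mol barrier at ωB97M-V/def2-TZVP//B3LYP-D3(BJ)/def2-SVP in the gas phase, in free energy (low modes after Grimme, 1 M), above the reactant at its lowest located minimum.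

On the level of theory, the barrier in electronic energy above the reactant at its lowest located minimum in the gas phase, always with the saddle point and the minima on both sides as optimised at B3LYP-D3(BJ)/def2-SVP, comes to 46.2 kcal/mol at B3LYP-D3(BJ)/def2-SVP, 41.0 kcal/mol at B3LYP-D3(BJ)/def2-TZVP, 45.0 kcal/mol at M06-2X/def2-TZVP, 48.0 kcal/mol at ωB97X-D/def2-TZVP and 45.0 kcal/mol at ωB97M-V/def2-TZVP. Level by level, with B3LYP-D3(BJ)/def2-SVP as the reference, B3LYP-D3(BJ)/def2-TZVP//B3LYP-D3(BJ)/def2-SVP gives a barrier, counted from the reactant at its lowest located minimum, that is 5.2 kcal/mol lower, in electronic energy in the gas phase. Next, with B3LYP-D3(BJ)/def2-SVP as the reference, M06-2X/def2-TZVP//B3LYP-D3(BJ)/def2-SVP gives a barrier, counted from the reactant at its lowest located minimum, that is 1.2 kcal/mol lower, in electronic energy in the gas phase. Last, with B3LYP-D3(BJ)/def2-SVP as the reference, ωB97X-D/def2-TZVP//B3LYP-D3(BJ)/def2-SVP gives a barrier, counted from the reactant at its lowest located minimum, that is 1.8 kcal/mol higher, in electronic energy in the gas phase.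

The step carries a 28.5 kcal/mol reaction energy at ωB97M-V/def2-TZVP//B3LYP-D3(BJ)/def2-SVP in the gas phase, in electronic energy, between the minima at the two ends of the path. The same path carries a 37.1 kcal/mol reaction energy at B3LYP-D3(BJ)/def2-SVP in the gas phase, in electronic energy, between the minima at the two ends of the path. The step also has a 29.1 kcal/mol reaction energy at ωB97M-V/def2-TZVP//B3LYP-D3(BJ)/def2-SVP in the gas phase, in electronic energy, between the separate, relaxed molecules of the two sides. The blind forecast of 7.0 kcal/mol for the reaction energy in electronic energy between the separate, relaxed molecules of the two sides at ωB97M-V/def2-TZVP//B3LYP-D3(BJ)/def2-SVP in the gas phase proved 22.1 kcal/mol too low.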